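Here is today's step, and I want you to read it from the drawing: `CC[CH:5]=[N+:1]=[N-:6].CN(C)C(=O)[C:7]#[CH:9]>>CC[C@H:5]1[N:1]=[N:6][CH:9]=[C:7]1C(=O)N(C)C`. What strikes you at first sight? The forecaster reasoned that the ethyl group on C5 was a mild donor and should make that carbon end of the diazo group nucleophilic. The step drawn here, read from left to right, is a 1,3-dipolar cycloaddition of a diazo compound to an alkyne. Partner A is `CC[CH:5]=[N+:1]=[N-:6]`, which bears N1, C5 and N6, and partner B is `[CH:9]#[C:7]C(=O)N(C)C`, which bears C7 and C9.

Now read the drawing atom by atom. C5 bears the ethyl group, C7 bears the dimethylamide group and C9 is the terminal carbon of the triple bond. C5-C7 and N6-C9 form, and a five-membered ring closes.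

What did the forecaster make of partner B? The forecaster reasoned that the amide would draw electron density out of the triple bond, and it judged that activation to be moderate. The pull was expected to polarize C9 more strongly than C7. You see the consequence it drew: the nucleophilic C5 would be joining the less polarized carbon. The forecaster concluded that this pairing of ends would push the barrier up.

And the two new bonds? The forecaster pictured the carbon-carbon bond as the more advanced of the two at the transition state, with the nitrogen-carbon bond trailing it. The forecaster reasoned that a strongly exothermic ring closure should put the transition state early, on the reactant side.

Now let us turn to the calculation. How high is the climb? For the energies we need a footing: the level is ωB97M-V/def2-TZVP//B3LYP-D3(BJ)/def2-SVP in the gas phase, the energies are given in electronic energy and a barrier is counted from the separated molecules, unless something else is named. Keeping the structures of the saddle point and of the minima on both sides as B3LYP-D3(BJ)/def2-SVP gave them, the barrier in electronic energy above the separated molecules in the gas phase is 5.7 kcal/mol at B3LYP-D3(BJ)/def2-SVP, 7.6 kcal/mol at M06-2X/6-31G(d), 4.8 kcal/mol at PBE0-D3(BJ)/def2-SVP, 9.9 kcal/mol at ωB97X-D/6-311+G(d,p) and 9.3 kcal/mol at ωB97M-V/def2-TZVP. The blind forecast of 15.0 kcal/mol for the barrier in electronic energy above the separated molecules at ωB97M-V/def2-TZVP//B3LYP-D3(BJ)/def2-SVP in the gas phase turned out 5.7 kcal/mol too high.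

What does the surrounding medium do? At B3LYP-D3(BJ)/def2-SVP, in electronic energy, the SMD (solvation model based on density) continuum model of acetonitrile in place of the gas phase raises the barrier, counted from the separated molecules, by 1.6 kcal/mol. The other solvent gives a second case: at B3LYP-D3(BJ)/def2-SVP, in electronic energy, the SMD (solvation model based on density) continuum model of toluene in place of the gas phase raises the barrier, counted from the separated molecules, by 1.1 kcal/mol. Across the whole step, the calculation arrives at a -60.9 kcal/mol reaction energy at ωB97M-V/def2-TZVP//B3LYP-D3(BJ)/def2-SVP in the gas phase, in electronic energy, between the separate, relaxed molecules of the two sides. The path runs in one stage.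

Let us go to the saddle point itself and take the carbon-carbon bond. The optimised structure has C5-C7 at 2.29 Å at the transition state. The forecast of 2.25 Å for C5-C7 turned out 0.04 Å too short, which counts as a hit.

Next comes the nitrogen-carbon bond, and here the saddle point has N6-C9 at 2.25 Å. The forecast of 2.50 Å for N6-C9 turned out 0.25 Å too long. For scale, the path ends with C5-C7 at 1.50 Å at the product end of the path and N6-C9 at 1.42 Å.

We need one more convention before going on: charges are IAO charges and bond orders are Wiberg bond orders in the IAO basis, at B3LYP-D3(BJ)/def2-SVP. Where does the charge go? Partner A has given up 0.15 e of charge at the transition state, and partner B has taken up 0.15 e of charge at the transition state.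

So how far have the bonds come? The saddle point carries a bond order of 0.27 for C5-C7 at the transition state and a bond order of 0.29 for N6-C9. The alkyne and diazo parts show a bond order of 2.52 for C7-C9 and a bond order of 2.27 for N1-N6. As a share of the whole change, C5-C7 stands at 26% of its change in bond order, and N6-C9 stands at 25% of its change in bond order. C5-C7 and N6-C9 are about equally far along at the transition state, with a synchronicity of 0.97 at the transition state. Averaging the two, the two forming bonds have made 26% of their change in bond order on average at the transition state.

Where on the path does that put the saddle point? The blind forecast that the transition state would be early holds: the saddle point is early.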